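`c1ccc([C@@H:9]2[CH:7]=[CH:8][CH:6]=[CH:1]2)cc1>>c1ccc([C:9]2=[CH:7][CH:8]=[CH:6][CH2:1]2)cc1`

`COC(=O)[C@H:9]1[CH:7]=[CH:8][CH:6]=[CH:1]1>>COC(=O)[C:9]1=[CH:7][CH:8]=[CH:6][CH2:1]1`

As drawn, from left to right, either reaction is a [1,5]-sigmatropic hydrogen shift.

One group separates the two structures: on C9 the phenyl member carries a phenyl ring, and the methoxycarbonyl member carries a methyl ester group joined through its carbonyl carbon. Each reactant is a substituted cyclopentadiene, a ring of five carbon atoms with two double bonds and one saturated ring carbon. In both members that saturated carbon is C9, which holds H9 and the varied group and is bonded within the ring to C7 and C1. The ring double bonds of the reactant are C7-C8 and C6-C1. The change at the reacting atoms is the same in both members: the H9-C1 bond forms and the H9-C9 bond breaks, which carries H9 from C9 to its ring neighbour C1. C9-C7 rises to a double bond, and C8-C6 rises to a double bond. C7-C8 drops to a single bond, and C6-C1 drops to a single bond. The varied group therefore sits directly on a reacting atom, and it stays bonded to C9 throughout the drawn change. Each product is again a cyclopentadiene, with C9 as a double-bond carbon bearing that group and C1 as the ring's methylene carbon, holding H9.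

Both kinds of energy are asked on one set of geometries, optimised at B3LYP-D3(BJ)/def2-SVP, with the harmonic frequencies from there; a barrier means, for both members, the height above the reactant at its lowest located minimum; no lower barrier is named where the two lie within 1.0 kcal/mol; the numbers compared are barriers at B3LYP-D3(BJ)/def2-SVP in the gas phase; a zero-point-corrected energy holds the electronic energy and the zero-point energy of the harmonic vibrations. The phenyl member comes to a barrier of 23.0 kcal/mol in electronic energy, the methoxycarbonyl member to one of 21.2 kcal/mol; the methoxycarbonyl member's is the lower by 1.8 kcal/mol. For the phenyl member the barrier in the zero-point-corrected energy is 20.8 kcal/mol, for the methoxycarbonyl member it is 19.1 kcal/mol; the gap is 1.7 kcal/mol, and the lower barrier is the methoxycarbonyl member's. With the change of the kind of energy the phenyl member's barrier moves by -2.2 kcal/mol and the methoxycarbonyl member's by -2.1 kcal/mol; the gap, the methoxycarbonyl member's barrier less the phenyl member's, goes from -1.8 kcal/mol to -1.7 kcal/mol: a move of 0.1 kcal/mol. Over 146 counted pairs, made of 105 reactions of this class, by size, the median move is 3.0 kcal/mol for a barrier and 0.1 kcal/mol for a gap, and eight gaps of ten move by 0.2 kcal/mol or less; where the gap is called in electronic energy, in 58 pairs, the order holds in the zero-point-corrected energy in 56, turns in none and is too close to call in 2; this pair is among those counted. As for a further pair of this class, take the gap in electronic energy as the estimate of the gap in the zero-point-corrected energy, usually to within 0.2 kcal/mol; a barrier by itself moves by 3.0 kcal/mol in the median, at least twice as far as a gap (0.1 kcal/mol); these numbers leave aside how near the harmonic treatment comes to the truth. This pair's own move of the gap, 0.1 kcal/mol, lies within the 0.2 kcal/mol of eight in ten; and the order stands: the lower barrier is the methoxycarbonyl member's in electronic energy and in the zero-point-corrected energy.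

How often such an estimate holds was counted on some computed cases of the class; for further cases it may hold less often.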